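Question: what barrier and what reaction energy does each level of theory give for the step below, and how far does each barrier lie from the one at the level of the geometry?

In `CCC[C:3]#[N+:5][S-:9]` a propyl chain sits on C3, N5 carries the positive formal charge and the terminal S9 carries the negative one. In `C[CH:2]=[CH2:7]` a methyl group sits on C2, and C7 is a methylene end. The step as drawn is `CCC[C:3]#[N+:5][S-:9].C[CH:2]=[CH2:7]>>CCC[C:3]1=[N:5][S:9][CH2:7][C@@H:2]1C`. Two bonds form, C3-C2 and S9-C7, and C2-C7 drops to a single bond. C3-N5, drawn triple on the left, is drawn double on the right. The product `CCC[C:3]1=[N:5][S:9][CH2:7][C@@H:2]1C` has a five-membered ring of C3, N5, S9, C7 and C2.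

The step drawn here, read from left to right, is a 1,3-dipolar cycloaddition of a nitrile sulfide to an alkene.

The saddle point and the minima on both sides were optimised at B3LYP-D3(BJ)/def2-SVP, and every other level is a single point on those geometries. What barrier does each level give? How far does each one lie from the barrier at the level of the geometry?

Unless something else is named, an energy here is an electronic energy at B3LYP-D3(BJ)/def2-SVP in the gas phase, and a barrier is counted from the separated molecules. The starting value is a barrier of 6.1 kcal/mol in electronic energy above the separated molecules at B3LYP-D3(BJ)/def2-SVP in the gas phase. A change of basis set alone gives a barrier of 6.2 kcal/mol in electronic energy above the separated molecules at B3LYP-D3(BJ)/6-31G(d)//B3LYP-D3(BJ)/def2-SVP in the gas phase. A change of functional alone gives a barrier of 5.3 kcal/mol in electronic energy above the separated molecules at PBE0-D3(BJ)/def2-SVP//B3LYP-D3(BJ)/def2-SVP in the gas phase. Functional and basis set both differ in the next two levels, and the first of them gives a barrier of 10.6 kcal/mol in electronic energy above the separated molecules at M06-2X/6-311+G(d,p)//B3LYP-D3(BJ)/def2-SVP in the gas phase. The second gives a barrier of 11.2 kcal/mol in electronic energy above the separated molecules at ωB97X-D/6-311+G(d,p)//B3LYP-D3(BJ)/def2-SVP in the gas phase.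

Now the reaction energies. The calculation arrives at a reaction energy of -43.1 kcal/mol in electronic energy between the separate, relaxed molecules of the two sides at B3LYP-D3(BJ)/def2-SVP in the gas phase. The change of basis set gives a reaction energy of -43.9 kcal/mol in electronic energy between the separate, relaxed molecules of the two sides at B3LYP-D3(BJ)/6-31G(d)//B3LYP-D3(BJ)/def2-SVP in the gas phase. Next comes a reaction energy of -52.1 kcal/mol in electronic energy between the separate, relaxed molecules of the two sides at PBE0-D3(BJ)/def2-SVP//B3LYP-D3(BJ)/def2-SVP in the gas phase. Then there is a reaction energy of -45.8 kcal/mol in electronic energy between the separate, relaxed molecules of the two sides at M06-2X/6-311+G(d,p)//B3LYP-D3(BJ)/def2-SVP in the gas phase. The final entry is a reaction energy of -47.3 kcal/mol in electronic energy between the separate, relaxed molecules of the two sides at ωB97X-D/6-311+G(d,p)//B3LYP-D3(BJ)/def2-SVP in the gas phase.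

That leaves the shifts of the barrier, taken in the order used above. For the basis set, in electronic energy in the gas phase, the change from B3LYP-D3(BJ)/def2-SVP to B3LYP-D3(BJ)/6-31G(d)//B3LYP-D3(BJ)/def2-SVP moves the barrier, counted from the separated molecules, by 0.1 kcal/mol, which counts as about the same. For the functional, in electronic energy in the gas phase, the change from B3LYP-D3(BJ)/def2-SVP to PBE0-D3(BJ)/def2-SVP//B3LYP-D3(BJ)/def2-SVP moves the barrier, counted from the separated molecules, by 0.7 kcal/mol, which counts as about the same. Of the two levels that differ in both, the first shift is this: in electronic energy in the gas phase, the change from B3LYP-D3(BJ)/def2-SVP to M06-2X/6-311+G(d,p)//B3LYP-D3(BJ)/def2-SVP raises the barrier, counted from the separated molecules, by 4.5 kcal/mol. Finally, in electronic energy in the gas phase, the change from B3LYP-D3(BJ)/def2-SVP to ωB97X-D/6-311+G(d,p)//B3LYP-D3(BJ)/def2-SVP raises the barrier, counted from the separated molecules, by 5.2 kcal/mol.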